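Question: for the ring closure `COc1ccc([CH:8]=[N+:2]=[N-:7])cc1.Cl[C:3]#[CH:4]>>COc1ccc([C@H:8]2[N:2]=[N:7][CH:4]=[C:3]2Cl)cc1`, follow the changing bonds along the computed path and state where the transition state lies and how high the barrier is.

Start with the groups around the reacting atoms. In `COc1ccc([CH:8]=[N+:2]=[N-:7])cc1` the carbon C8 carries one hydrogen and the aryl ring, whose methoxy group stands at the position opposite C8. C8 is drawn with a double bond to N2, which bears the formal positive charge, and N2 is drawn with a double bond to the terminal N7, which bears the formal negative charge. In `Cl[C:3]#[CH:4]` the carbon C3 carries the chlorine atom and C4 carries a hydrogen, with a triple bond drawn between them. In the product `COc1ccc([C@H:8]2[N:2]=[N:7][CH:4]=[C:3]2Cl)cc1` these five atoms make up a ring. C8-C3 forms and N7-C4 forms. C8-N2 drops to a single bond, and the triple bond of the alkyne is drawn as a double bond in the ring. The chlorine-bearing carbon ends up next to the aryl-bearing carbon. At the transition state the reacting atoms form a ring of five atoms.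

Three things are open. Where on the path does the transition state lie? Do the bond changes come in one stage or in several? How high is the barrier?

Two conventions come before any number. For the bonds, by bond order is meant the Wiberg bond order in the IAO basis. For the energies, unless something else is named, an energy here is an electronic energy at B3LYP-D3(BJ)/def2-SVP in the gas phase, and a barrier is counted from the complex of the two partners.

Now walk from the reactant end. The thing to look at is the pair of gaps between the ends of the diazo unit and the two alkyne carbons. In the calculation, 25% into the stretch of the path in which the bonds change, the electronic energy at B3LYP-D3(BJ)/def2-SVP in the gas phase stands at 16.4 kcal/mol above the complex of the two partners; C8-C3 is 2.31 Å long (bond order 0.23), N7-C4 is 2.38 Å long (0.20).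

Close to this point stands the top of the profile: the transition state comes at 29% of the stretch of the path in which the bonds change. As to its character, judged by how far the bond changes have come, the transition state is early. The saddle point stands for a barrier of 16.6 kcal/mol in electronic energy above the complex of the two partners at B3LYP-D3(BJ)/def2-SVP in the gas phase. A single-point energy on the same geometry yields a barrier of 18.7 kcal/mol in electronic energy above the complex of the two partners at ωB97M-V/def2-TZVP//B3LYP-D3(BJ)/def2-SVP in the gas phase.

Beyond the top, the question is at which place each new bond passes its midpoint. According to the computed bond orders, C8-C3 is half changed at 43% of the stretch of the path in which the bonds change, and N7-C4 is half changed at 54% of that stretch. On the number of stages, along the path the bonds change in one stage.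

What remains is the product end, where the two gaps have become ring bonds and the energy tells what the closure gives back. There, 96% into the stretch of the path in which the bonds change, the electronic energy at B3LYP-D3(BJ)/def2-SVP in the gas phase stands at 40.4 kcal/mol below the complex of the two partners; C8-C3 is 1.54 Å long (bond order 0.96), N7-C4 is 1.60 Å long (0.98).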